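How high is the barrier for this step? I turn to the drawing.

`[Pd:6](<-[P:2](C(C)(C)C)(C(C)(C)C)c1c(cccc1)-c1ccccc1)([C@@H:4]([CH2:3]c1ccc(cc1Cl)N/C(=N/c1ncc[nH]1)N)C(=O)OC)[Br:1]>>[PdH:6]<-1(<-[P:2](C(C)(C)C)(c2ccccc2-c2ccccc2)C(C)(C)C)(<-[CH:3](c2ccc(N/C(N)=N/c3ncc[nH]3)cc2Cl)=[CH:4]1C(=O)OC)[Br:1]`

The step is the loss of a beta hydrogen from a palladium alkyl to the metal. All my numbers have one origin. A neural network potential named OrbMol v2 yielded both energies and geometries. Now I read the metal. The ligands on Pd6 at the start include a biphenylyl di-tert-butylphosphine and bromide. Though it is not drawn, at the start H3 and C3 are already held by Pd6, an agostic contact. As drawn, Pd6-H3 forms, and C3-H3 breaks; C3 joins Pd6 as part of the bound alkene. C4 carries a methyl ester. C3 carries a chlorinated aryl ring, and that ring bears a guanidine-like arm ending in an imidazole ring.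

A forecaster was given the kind of step, the drawing and a short note on the start, and no number. It reasoned that the agostic start had already paid for the vacant site and the stretched C3-H3 bond, leaving only a short inner migration of H3 from C3 to Pd6 and a small barrier. It saw C4 opposite the phosphine, strong donors in mutual opposition, and judged that this unsettled the start and favoured the shift, helped by a bulky phosphine that kept the metal low-coordinate. Against this it weighed the crowded product, which had to hold hydride, alkene, bromide and phosphine together, and an ester that left the alkene electron-poor and weakly held. It counted the conjugation of the alkene with the chlorinated ring and the weak benzylic C3-H3 bond as minor help, and it set aside the remote guanidine-like arm. It settled on a mildly uphill step with a small reverse barrier and a late saddle point, with Pd6-H3 nearly formed and C3-H3 well stretched.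

Now I turn to the calculation. OrbMol v2 imitates ωB97M-V/def2-TZVPD; a small network trained at this level on like steps corrected the electronic energies. I take the energies first. Values are gas-phase electronic energy, counted from the starting form, where nothing else is named. I get a climb of 1.8 kcal/mol in electronic energy to the saddle point. One initial conformer stands behind the barrier. For the barrier in electronic energy the forecast was 6.5 kcal/mol, 4.7 kcal/mol too high. The step ends 1.5 kcal/mol below its start in electronic energy. The guess of 4.0 kcal/mol for end minus start in electronic energy proved 5.5 kcal/mol too high. One barrier of the step, forward or back, is near the error of the method. The electronic energies include no zero-point energy, and a hydrogen moves in this step. For the free energy I note a free energy barrier of 1.2 kcal/mol at 298 K and one atmosphere (low modes after Grimme). The free energy of the step at 298 K comes to -1.4 kcal/mol. Thermal terms stem from the uncorrected potential.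

I follow the moving hydrogen next. In the first minimum C3-H3 is 1.24 Å, at the transition state 1.65 Å. On C3-H3 in the transition structure the forecaster named 1.55 Å, which is 0.10 Å too short. Pd6-H3 runs from 1.54 Å in the transition state to 1.52 Å in the second minimum. For Pd6-H3 in the transition structure the guess came to 1.59 Å, 0.05 Å too long. Then I look at the carbons. In the first minimum Pd6-C3 is 2.29 Å, at the transition state 2.28 Å. Pd6-C4 moves from 2.05 Å through 2.16 Å at the saddle to 2.34 Å. At the saddle point C4-C3 measures 1.41 Å; it is 1.48 Å in the first minimum and 1.37 Å in the second minimum. I finish with the ligands and the layout around the metal. In the first minimum Pd6-P2 is 2.41 Å, at the transition state 2.35 Å, in the second minimum 2.28 Å. In the first minimum Pd6-Br1 is 2.47 Å, at the transition state 2.53 Å, in the second minimum 2.56 Å. At the saddle point the angle P2-Pd6-H3 is 81°, in the second minimum 68°. On Pd6, C4 lies opposite P2 at the start and the former H3 opposite Br1 at the end, and no rearranged form was calculated. At the end the two groups on the bound alkene stand on one side of the double bond. Only this one step of the cycle was calculated.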